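Take the reaction as drawn and read off which groups sit at the reacting atoms: `CC(C)[C:5](C)=[CH2:4].C[C:9](=[O:3])[O:8][OH:2]>>CC(C)[C@@:5]1(C)[CH2:4][O:2]1.C[C:9]([OH:3])=[O:8]`. The step drawn here, read from left to right, is an epoxidation of an alkene by a peracid (the Prilezhaev reaction).

What is the alkene here? It is `CC(C)[C:5](C)=[CH2:4]`, with a double bond between C4 and C5. C4 is a methylene end: it bears two hydrogens and nothing else beside C5. C5 carries no hydrogen; it bears a methyl group and an isopropyl group, and the branch point of that isopropyl group stands right next to the double bond. You are looking at a double bond with both substituents on one carbon. And the oxidant? It is peracetic acid, `C[C:9](=[O:3])[O:8][OH:2]`. C9 is a carbonyl carbon that bears a methyl group, the doubly bonded O3 and the singly bonded O8. O8 is joined to O2, and O2 carries H2. Which oxygen goes to the alkene? O2, the outer oxygen of the peroxide link.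

Three bonds form in this step: C4-O2, C5-O2 and H2-O3. Two bonds break: O2-O8 and O2-H2. Three others change their order: C4-C5 drops to a single bond, C9-O3 drops to a single bond, and O8-C9 rises to a double bond. Where does that leave the products? `CC(C)[C@@:5]1(C)[CH2:4][O:2]1` has a new three-membered ring of C4, C5 and O2, and C5 now bears four different groups. `C[C:9](=[O:8])[OH:3]` is acetic acid: O8 is now the carbonyl oxygen, and O3 is the hydroxyl oxygen bearing the former H2.

Barriers from the separated molecules, in electronic energy, in the gas phase, on geometries optimised at B3LYP-D3(BJ)/def2-SVP. +1.7 kcal/mol: by so much this step's barrier moves from B3LYP-D3(BJ)/def2-SVP, 9.2 kcal/mol, to B3LYP-D3(BJ)/def2-TZVP, 10.9 kcal/mol. The 176 steps of its class computed alike show +1.9 kcal/mol in the median for that change, eight of ten between +0.8 kcal/mol and +3.0 kcal/mol: this step lies inside that span. For a next step of this class computed alike: add the class's median to the barrier at B3LYP-D3(BJ)/def2-SVP and allow for 1.1 kcal/mol: in eight of ten or more of these steps the sum lay that near the barrier at B3LYP-D3(BJ)/def2-TZVP. For this step the sum is 11.1 kcal/mol and the barrier at B3LYP-D3(BJ)/def2-TZVP 10.9 kcal/mol: 0.2 kcal/mol apart, within the allowance; taken as it is, the barrier at B3LYP-D3(BJ)/def2-SVP misses that at B3LYP-D3(BJ)/def2-TZVP by 1.7 kcal/mol; this step is itself among the 176 steps counted.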